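`[N-:8]=[N+:1]=[O:6].CCOC(=O)[CH:2]=[C:3](C)C>>CCOC(=O)[C@H:2]1[N:8]=[N:1][O:6][C:3]1(C)C`

`[N-:8]=[N+:1]=[O:6].CC(C)(C)[CH:2]=[C:3](C)C>>CC(C)(C)[C@H:2]1[N:8]=[N:1][O:6][C:3]1(C)C`

The pair shown is made of two reactions of a single class: each time, from left to right as drawn, a 1,3-dipolar cycloaddition of nitrous oxide to an alkene.

In both reactions, the left-hand side holds two molecules. One is nitrous oxide, a chain N8, N1, O6 in which N8 bears a negative and N1 a positive formal charge. The other is an alkene whose double bond joins C2 to C3, with two methyl groups on C3 and one hydrogen on C2. The right-hand side holds one molecule, a five-membered ring that runs through C2, N8, N1, O6 and C3 and closes back on C2. It has two bonds that the left-hand side lacks: O6-C3 forms between the oxygen end of the nitrous oxide and the dimethyl-bearing carbon, and N8-C2 forms between its nitrogen end and the other alkene carbon. C3-C2 drops to a single bond, O6-N1 drops to a single bond, and the formal charges on N8 and N1 are gone. The one group changed stands on C2: the ethoxycarbonyl member carries an ethoxycarbonyl group there, bound through its carbonyl carbon, and the tert-butyl member a tert-butyl group, bound through its central carbon. On the left-hand side this group sits directly on C2 as an alkene carbon, an atom whose bonds change. On the right-hand side it sits on C2 as a ring carbon, bonded to N8 and C3.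

The reaction energies compared are electronic ones, from the single level B3LYP-D3(BJ)/def2-SVP; in the solvent model no structure is relaxed again: reactants and products stand as optimised in the gas phase; lower means more negative or less positive, and a lower member is named only where the two differ by more than 1.0 kcal/mol; for both members the reaction energy is taken between the separate, relaxed molecules of the two sides, right-hand side less left-hand side. The ethoxycarbonyl member has a reaction energy of -3.1 kcal/mol in the gas phase, the tert-butyl member one of -10.8 kcal/mol: a difference of 7.7 kcal/mol, and the tert-butyl member lies lower. The ethoxycarbonyl member's reaction energy in a conductor-like polarizable continuum model of acetonitrile amounts to -5.2 kcal/mol, the tert-butyl member's to -13.5 kcal/mol: a difference of 8.3 kcal/mol, and the tert-butyl member lies lower. The tert-butyl member's reaction energy less the ethoxycarbonyl member's equals the energy of an exchange on paper, in which the tert-butyl member's reaction runs forwards and the ethoxycarbonyl member's backwards. Between the gas phase and the conductor-like model of acetonitrile the shifts in reaction energy are -2.1 kcal/mol for the ethoxycarbonyl member, -2.7 kcal/mol for the tert-butyl member; that takes the difference from -7.7 kcal/mol to -8.3 kcal/mol: a change of 0.6 kcal/mol. In this class, where 242 pairs of 211 reactions are counted, this change of medium shifts a reaction energy by 1.8 kcal/mol and the difference within a pair by 0.6 kcal/mol, median sizes; in eight pairs out of ten the difference changes by at most 1.3 kcal/mol; for the 177 pairs that can be ranked in the gas phase, the ranking in the conductor-like model of acetonitrile is the same in 161, reversed in 1 and too close to call in 15; this pair was itself counted for the class. If a further pair from the class is to be judged, no correction is applied: the difference in the gas phase is taken over in the conductor-like model of acetonitrile, and eight times out of ten that misses by 1.3 kcal/mol or less; in 161 of the 177 ranked pairs the lower member stays the same; a difference changes by 0.6 kcal/mol in the median, a reaction energy on its own shifts by 1.8 kcal/mol: at least twice as much; the accuracy of the continuum model is not what these counts test. This pair's own difference changes by 0.6 kcal/mol between the two settings, within the rule's 1.3 kcal/mol; the tert-butyl member stays the lower member, in the gas phase and in the conductor-like model of acetonitrile.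

How often such an estimate holds was counted on some computed cases of the class; for further cases it may hold less often.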